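The step under discussion is `c1coc(-c2cc[n:7]cc2)c1.C[C:4](=[O:3])[O:2][OH:5]>>c1coc(-c2cc[n+:7]([O-:5])cc2)c1.C[C:4]([OH:3])=[O:2]`. As drawn, from left to right, this step is an oxidation of a pyridine at nitrogen to its N-oxide by a peracid. N7 is the nitrogen of the six-membered pyridine ring and carries no substituent. Each of its two ring neighbours is a carbon bearing hydrogen. A five-membered furan ring is attached at the pyridine carbon opposite N7, through a furan carbon adjacent to the furan oxygen. The oxidant is peracetic acid, in which O5 carries H5 and is bonded to O2, while O2 is bonded to C4. C4 also bears a methyl group and is double-bonded to O3. Between the two sides of the drawing, the N7-O5 bond forms and the O5-O2 bond breaks: O5 passes from O2 to N7. The O5-H5 bond breaks and the H5-O3 bond forms: H5 passes from O5 to O3. The C4-O3 bond drops to a single bond, and the O2-C4 bond rises to a double bond. In the pyridine product, N7 bears a formal positive charge and O5, bonded to N7 alone, bears a formal negative charge. The other product is acetic acid, with the former H5 on O3. No structure was relaxed in a solvent model: each such model acts on the gas-phase geometries as they are; every barrier here is an electronic energy at B3LYP-D3(BJ)/def2-SVP; every barrier is taken from the separated molecules. This step's barrier is 7.0 kcal/mol in a conductor-like polarizable continuum model of acetonitrile and 8.4 kcal/mol in the SMD (solvation model based on density) continuum model of acetonitrile, a shift of +1.4 kcal/mol with the change of model. Taking the 55 counted steps of the class together, the shift of the barrier has +1.4 kcal/mol as its median and +0.9 kcal/mol to +1.7 kcal/mol as the span of eight in ten; this step belongs to those counted and lies within that span. When a further step of the class is taken up, its barrier in the conductor-like model of acetonitrile plus 1.4 kcal/mol stands for the one in the SMD model of acetonitrile, the margin being 0.5 kcal/mol, the span's greatest distance from the median; such a margin leaves each model's own error aside. Put to this step, the rule gives 7.0 kcal/mol plus 1.4 kcal/mol, or 8.4 kcal/mol: to the tenth the barrier computed in the SMD model of acetonitrile; the barrier in the conductor-like model of acetonitrile, left as it is, lies 1.4 kcal/mol from the value computed in the SMD model of acetonitrile.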